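Let's begin with what the forecaster could see, and what it could not. It saw the structures and was told which bonds change, but it saw no number from the calculation. You are in the same seat for a moment, so look at the step as drawn: `c1(-c2cn[c:2]([Cl:9])n2-c2ccc(cc2F)Cl)c(F)cccc1F.c1cc[c:7](cc1)[O-:4]>>c1(c(cc(cc1)Cl)F)-n1[c:2](ncc1-c1c(cccc1F)F)[O:4][c:7]1ccccc1.[Cl-:9]`.

The change drawn is an attack by an anion at a halogen-bearing aromatic carbon.

What can you read off the drawing? The substrate carries Cl9 on C2, and C2 has two ring nitrogens as neighbours. Two halogenated aryl groups are attached to that same ring. The phenoxide carries its negative charge on O4, and O4 is bonded to C7. Between the two sides C2-O4 forms and C2-Cl9 breaks, and chloride leaves as an anion.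

How high should the barrier be? The forecaster reasoned that the ring would be fairly electron-rich and would stabilise an added negative charge poorly. It thought the halogenated aryl groups would help mainly through induction. It judged that phenoxide would be a moderately weak nucleophile. It expected ion-dipole contacts to stabilise the two partners before attack. The forecaster reasoned that the bare anion and the leaving ability of chloride would lower the barrier. It reasoned that the unactivated ring would raise it. From this weighing the forecaster guessed one value.

And the two changing bonds? The forecaster reasoned that a poorly activated ring and a stabilised nucleophile would call for a fairly advanced attack. It expected C2-O4 to be well formed at the saddle point. It also expected a moderate stretch in C2-Cl9. The forecaster reasoned that chloride would depart readily once charge had built up on the ring.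

Now turn to the calculation.

The origin of structures and energies is OrbMol v2, which is a neural network potential.

The zero is the complex of both partners, in gas-phase free energy (1 atm, 298 K, low modes after Grimme), except where stated.

So how large is the barrier? The calculation arrives at a barrier that comes to 16.1 kcal/mol. The blind guess of 21.0 kcal/mol for the barrier ended up 4.9 kcal/mol too high. For the whole step you get a reaction energy of -24.0 kcal/mol from start to end of the path, with the products still together as one complex. The barrier comes from a single initial conformer.

What do the structures look like? One note before you read them: charges and Wiberg bond orders were computed with GFN2-xTB. Begin with the product, which has a C2-O4 length of 1.34 Å at the path's end. The saddle point shows C2-O4 at 1.81 Å at the saddle. The forecast of 1.80 Å for C2-O4 proved 0.01 Å too short. That same structure carries a C2-O4 bond order of 0.47. Next to it, on the far side of O4, you find a C7-O4 bond order of 1.17.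

And the bond to chlorine? The saddle point has a C2-Cl9 bond order of 0.90. Look now at the reactant, with a C2-Cl9 separation of 1.71 Å at the reactant end of the path. The optimised saddle point shows C2-Cl9 at 1.78 Å at the transition state. The guess of 2.15 Å for C2-Cl9 was 0.37 Å too long. The potential was trained to match ωB97M-V/def2-TZVPD. A fit to DFT on steps of this kind lowered the energy of the saddle point by three tenths of a kcal/mol.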